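`C[S@@:7](=O)[O:4][CH2:9][C:8](C(F)(F)F)=[CH2:2]`

C2-S7 has to be made and C9-O4 has to be broken in `C[S@@:7](=O)[O:4][CH2:9][C:8](C(F)(F)F)=[CH2:2]>>C[S@:7](=O)([CH2:2][C:8](C(F)(F)F)=[CH2:9])=[O:4]`. As drawn, from left to right, this step is a [2,3] rearrangement of an allyl sulfinate to an allyl sulfone. On the left, S7 has three partners: a methyl group, a doubly bonded oxygen and O4, which is singly bonded to it. O4 links S7 to C9, a methylene carbon. C9 is joined to C8, a carbon with no hydrogen, whose other two partners are a trifluoromethyl group and C2. C8 and C2 share a double bond, and C2 is a terminal methylene carbon with two hydrogens. The five atoms S7, O4, C9, C8 and C2 make an open chain with S7 and C2 at its two ends, and the new bond joins those ends. On the right stands the sulfone, in which S7 has four partners: the methyl group, two doubly bonded oxygens, one of them O4, and C2. O4 is now bonded to S7 alone, and O4-S7 rises to a double bond. C2 is a methylene carbon between S7 and C8, and C2-C8 drops to a single bond. C8-C9 rises to a double bond, and C9 is now the terminal methylene carbon. Electronic energies in the gas phase are used throughout; reaction energies are differences between the reactant and the product, each at its lowest located minimum; both levels are run on one set of geometries, from B3LYP-D3(BJ)/def2-SVP. From B3LYP-D3(BJ)/def2-SVP to B3LYP-D3(BJ)/def2-TZVP this step's reaction energy goes from 3.0 kcal/mol to -12.1 kcal/mol, a shift of -15.1 kcal/mol; the two levels give the reaction energy opposite signs. For this class (97 counted steps), the median shift is -14.5 kcal/mol and eight of ten fall between -15.4 kcal/mol and -13.2 kcal/mol; this step, one of those counted, lies inside that span. With a further step of this class in hand, its reaction energy at B3LYP-D3(BJ)/def2-SVP less 14.5 kcal/mol stands for the one at B3LYP-D3(BJ)/def2-TZVP, give or take 1.3 kcal/mol, that span's farthest reach from its median; it is the shift's spread that the margin measures: how near either level comes to the true value is another matter. This step by the rule: 3.0 kcal/mol less 14.5 kcal/mol comes to -11.5 kcal/mol; the calculation at B3LYP-D3(BJ)/def2-TZVP has -12.1 kcal/mol, a gap of 0.6 kcal/mol, inside the margin.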